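Start with the ring, since everything happens there. In `O=[S@:7]1[O:8][CH2:3][CH:1]=[CH:6][C@@H:4]1c1ccccc1Cl` the six ring atoms are S7, O8, C3, C1, C6 and C4. S7 also carries a second oxygen, drawn double-bonded. C4 bears an ortho-chlorophenyl group and is bonded to S7, while C3 is a plain methylene on O8. C1 and C6 are the alkene carbons between them.

The step as drawn is `O=[S@:7]1[O:8][CH2:3][CH:1]=[CH:6][C@@H:4]1c1ccccc1Cl>>O=[S:7]=[O:8].Clc1ccccc1/[CH:4]=[CH:6]\[CH:1]=[CH2:3]`. As drawn, from left to right, this step is a retro-hetero-Diels-Alder loss of sulfur dioxide from a sultine to a diene. C4-S7 and C3-O8 break. C4-C6 rises to a double bond, C1-C3 rises to a double bond, and C6-C1 drops to a single bond.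

From the structures, the forecaster judged the ring weakly bound and expected the step to cost energy overall. The forecaster reasoned that the new sulfur-oxygen double bond would pay for the lost sigma bonds, and it thought that diene conjugation would help too. The forecaster expected benzylic help at C4 to ease the climb, and it reasoned that poor orbital alignment would work against that help.

How high is the climb? To put energies on that, what follows is electronic energy at ωB97M-V/def2-TZVP on geometries from B3LYP-D3(BJ)/def2-SVP in the gas phase wherever nothing else is named, with each barrier counted from the reactant at its lowest located minimum. The path computed for this step runs through the endo saddle point. The calculation gives a barrier of 29.9 kcal/mol in electronic energy above the reactant at its lowest located minimum at ωB97M-V/def2-TZVP//B3LYP-D3(BJ)/def2-SVP in the gas phase. The blind forecast of 27.0 kcal/mol for the barrier in electronic energy above the reactant at its lowest located minimum at ωB97M-V/def2-TZVP//B3LYP-D3(BJ)/def2-SVP in the gas phase was 2.9 kcal/mol too low.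

A count needs a starting point, and this step begins from one molecule. The end of the path offers a minimum of its own. From there the saddle point has a barrier of 29.9 kcal/mol in electronic energy above the minimum at the reactant end of the path at ωB97M-V/def2-TZVP//B3LYP-D3(BJ)/def2-SVP in the gas phase.

Now the same geometries with other methods. The barrier in electronic energy above the reactant at its lowest located minimum in the gas phase, always with the saddle point and the minima on both sides as optimised at B3LYP-D3(BJ)/def2-SVP, comes to 23.2 kcal/mol at B3LYP-D3(BJ)/def2-SVP, 29.2 kcal/mol at PBE0-D3(BJ)/def2-SVP, 25.6 kcal/mol at PBE0-D3(BJ)/def2-TZVP, 29.9 kcal/mol at ωB97X-D/6-311+G(d,p) and 29.9 kcal/mol at ωB97M-V/def2-TZVP. Taking the method of the geometries as the reference, going from B3LYP-D3(BJ)/def2-SVP to PBE0-D3(BJ)/def2-SVP//B3LYP-D3(BJ)/def2-SVP, in electronic energy in the gas phase, raises the barrier, counted from the reactant at its lowest located minimum, by 6.0 kcal/mol. Next, going from B3LYP-D3(BJ)/def2-SVP to PBE0-D3(BJ)/def2-TZVP//B3LYP-D3(BJ)/def2-SVP, in electronic energy in the gas phase, raises the barrier, counted from the reactant at its lowest located minimum, by 2.4 kcal/mol. Then going from B3LYP-D3(BJ)/def2-SVP to ωB97X-D/6-311+G(d,p)//B3LYP-D3(BJ)/def2-SVP, in electronic energy in the gas phase, raises the barrier, counted from the reactant at its lowest located minimum, by 6.7 kcal/mol.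

Solvent comes last. Going from the gas phase to a conductor-like polarizable continuum model of acetonitrile at B3LYP-D3(BJ)/def2-SVP, in electronic energy, moves the barrier, counted from the reactant at its lowest located minimum, by 0.1 kcal/mol, which counts as about the same. Next, going from the gas phase to the SMD (solvation model based on density) continuum model of acetonitrile at B3LYP-D3(BJ)/def2-SVP, in electronic energy, moves the barrier, counted from the reactant at its lowest located minimum, by 0.2 kcal/mol, which counts as about the same. The other solvent comes in the same two forms. Going from the gas phase to a conductor-like polarizable continuum model of toluene at B3LYP-D3(BJ)/def2-SVP, in electronic energy, moves the barrier, counted from the reactant at its lowest located minimum, by 0.1 kcal/mol, which counts as about the same. Then going from the gas phase to the SMD (solvation model based on density) continuum model of toluene at B3LYP-D3(BJ)/def2-SVP, in electronic energy, moves the barrier, counted from the reactant at its lowest located minimum, by 0.2 kcal/mol, which counts as about the same.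

That leaves where the step leads. The step has a reaction energy in electronic energy between the minima at the two ends of the path at ωB97M-V/def2-TZVP//B3LYP-D3(BJ)/def2-SVP in the gas phase that comes to 6.8 kcal/mol. The calculation also holds a reaction energy in electronic energy between the minima at the two ends of the path at B3LYP-D3(BJ)/def2-SVP in the gas phase that comes to 9.0 kcal/mol. It closes on a reaction energy in electronic energy between the separate, relaxed molecules of the two sides at ωB97M-V/def2-TZVP//B3LYP-D3(BJ)/def2-SVP in the gas phase that comes to 8.7 kcal/mol. The blind forecast of 6.0 kcal/mol for the reaction energy in electronic energy between the separate, relaxed molecules of the two sides at ωB97M-V/def2-TZVP//B3LYP-D3(BJ)/def2-SVP in the gas phase was 2.7 kcal/mol too low.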